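How close can somebody come to the barrier and the transition state of this step with only the structures in hand?

Let us begin with what the forecaster could see, and what not. It had the two reactants, the product and the list of bonds that change, and it had no number from the calculation. Here is the step as drawn: `O=c1o[cH:2][cH:7][cH:6][c:3]1C(F)(F)F.C1CC1[C:4]#[CH:1]>>O=C1O[C@@H:2]2[CH:7]=[CH:6][C@@:3]1(C(F)(F)F)[C:4](C1CC1)=[CH:1]2`. The step drawn here, read from left to right, is a Diels-Alder reaction of a 2-pyrone with an alkyne. Partner A is `O=c1o[cH:2][cH:7][cH:6][c:3]1C(F)(F)F`, which bears C2, C3, C6 and C7, and partner B is `[CH:1]#[C:4]C1CC1`, which bears C1 and C4.

Read the drawing with me. The six-membered ring of partner A holds one oxygen and the lactone carbonyl. C2 is the ring carbon bonded to that oxygen, and it carries a hydrogen. C3 carries the trifluoromethyl group and stands next to the carbonyl carbon. C7 and C6 link C2 to C3 along the remaining side of the ring. In partner B, C1 is the terminal alkyne carbon and C4 bears the cyclopropyl ring. Two bonds form, C3-C4 and C2-C1, and a bridged bicyclic lactone results.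

Now the forecaster's line of thought. The forecaster reasoned that partner A would be a poor diene because it would have to give up delocalization. It reasoned that the trifluoromethyl group would lower the electron density of that ring further. It thought that partner B would have to act as the donor. The cyclopropyl group was thought to polarize the alkyne and make C1 the nucleophilic end. The strongest acceptor character should lie at C2. From this the forecaster concluded that C2-C1 would be considerably further along than C3-C4. It expected C3-C4 to stay long because C3 would become a quaternary centre and C4 would carry the cyclopropyl ring. The forecaster judged alkynes to be weaker dienophiles than alkenes. It reasoned that this weakness and the lost delocalization would weigh on the barrier despite the favourable donor-acceptor pairing. It judged that the transition state would be central in overall bond formation.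

Now we can turn to the calculation, and to the two forming bonds at the saddle point. The optimised structure has C3-C4 at 2.90 Å at the transition state. The forecast of 2.48 Å for C3-C4 came out 0.42 Å too short. At the other end of partner B, the calculation finds C2-C1 at 1.86 Å. The forecast of 2.18 Å for C2-C1 came out 0.32 Å too long. For scale, the finished bonds stand as C3-C4 at 1.55 Å at the product end of the path and C2-C1 at 1.51 Å.

How high is the climb to that saddle point? Unless something else is named, an energy here is an electronic energy at ωB97M-V/def2-TZVP on geometries from B3LYP-D3(BJ)/def2-SVP in the gas phase, and a barrier is counted from the complex of the two partners. The computed climb is a barrier in electronic energy above the complex of the two partners at ωB97M-V/def2-TZVP//B3LYP-D3(BJ)/def2-SVP in the gas phase that comes to 29.1 kcal/mol. The blind forecast of 26.0 kcal/mol for the barrier in electronic energy above the complex of the two partners at ωB97M-V/def2-TZVP//B3LYP-D3(BJ)/def2-SVP in the gas phase came out 3.1 kcal/mol too low. Across the whole step there is a reaction energy of -33.0 kcal/mol in electronic energy between the minima at the two ends of the path at ωB97M-V/def2-TZVP//B3LYP-D3(BJ)/def2-SVP in the gas phase.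

That leaves the look of the transition state, and for this we need the bond orders. The charges are IAO charges and the bond orders are of Wiberg's kind, in the IAO basis, at B3LYP-D3(BJ)/def2-SVP. The two forming bonds stand at a C3-C4 bond order of 0.15 at the transition state and a C2-C1 bond order of 0.54. Around the ring of partner A the calculation shows a C6-C7 bond order of 1.45, a C3-C6 bond order of 1.42 and a C7-C2 bond order of 1.24. The alkyne link of partner B has a C4-C1 bond order of 2.31. Set against the whole path, C3-C4 has made 16% of its change in bond order, and C2-C1 has made 54% of its change in bond order. The two forming bonds have made 35% of their change in bond order on average. The blind forecast that the transition state would be central does not hold: the transition state is early.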